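Which way round does the azide add to this alkene, and how high is the barrier each way?

Let us go slowly and begin with what is drawn. The azide is `CC[N:3]=[N+:6]=[N-:1]`. An ethyl group stands on N3, N6 in the middle bears a formal plus charge, and N1 at the far end bears a formal minus charge and carries no group. The alkene is `N#CC[CH:9]=[CH2:7]`. C9 carries a cyanomethyl group and C7 is a bare methylene end. The cyano group stands one carbon away from C9, so it is not joined directly to the double bond. Each partner thus has a substituted end and a bare end, and there are two ways to pair them.

One path, named substituted carbon at substituted nitrogen, joins N3 to C9 and N1 to C7: `CC[N:3]=[N+:6]=[N-:1].N#CC[CH:9]=[CH2:7]>>CC[N:3]1[N:6]=[N:1][CH2:7][C@H:9]1CC#N`. The rival path, named substituted carbon at terminal nitrogen, joins N3 to C7 and N1 to C9: `CC[N:3]=[N+:6]=[N-:1].N#CC[CH:9]=[CH2:7]>>CC[N:3]1[N:6]=[N:1][C@H:9](CC#N)[CH2:7]1`. Either way two bonds form. The ring of either product has five atoms: N3, N6, N1, C7 and C9. In both products N3-N6 drops to a single bond, and C9-C7 drops to a single bond too.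

The forecaster reasoned that the cyano group would draw electrons through the bonds and leave C9 the more electrophilic end of the alkene. It reasoned that N1 should then seek out C9. The forecaster thought that the ethyl group on N3 and the cyanomethyl group on C9 would stand in each other's way if N3 bonded to C9. The forecaster expected that the substituted carbon at terminal nitrogen path would have the lower barrier.

Now the heights of the two barriers. Energies are given in electronic energy at ωB97M-V/def2-TZVP//B3LYP-D3(BJ)/def2-SVP in the gas phase and a barrier is counted from the separated molecules, unless something else is named. The blind forecast that the substituted carbon at terminal nitrogen path would have the lower barrier does not hold: the barrier in electronic energy above the separated molecules at ωB97M-V/def2-TZVP//B3LYP-D3(BJ)/def2-SVP in the gas phase on the substituted carbon at substituted nitrogen path, 17.9 kcal/mol, and that on the substituted carbon at terminal nitrogen path, 17.2 kcal/mol, are about the same. Set side by side, the barrier in electronic energy above the separated molecules at ωB97M-V/def2-TZVP//B3LYP-D3(BJ)/def2-SVP in the gas phase of the substituted carbon at terminal nitrogen path and that of the substituted carbon at substituted nitrogen path lie 0.7 kcal/mol apart, which counts as about the same. The substituted carbon at terminal nitrogen path and the substituted carbon at substituted nitrogen path lie too close to name a winner.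

Next, let us look inside the transition states. At each of them the reacting atoms form a ring of five atoms. Before we describe them, one convention: by bond order is meant the Wiberg bond order in the IAO basis, by charge the IAO charge, at B3LYP-D3(BJ)/def2-SVP. The transition state is early in both paths.

How do the two forming bonds stand against each other on each path? At the transition state of the substituted carbon at substituted nitrogen path, N1-C7 and N3-C9 are about equally far along. N3-C7 and N1-C9 are about equally far along at the transition state of the substituted carbon at terminal nitrogen path. The two paths are about the same in the mean share of their change in bond order that the two forming bonds have made, the charge on N1 and the synchronicity, all at the transition state.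

Now put the charges of the two transition states next to each other, atom by atom, and keep an eye on the alkene carbons. The substituted carbon at substituted nitrogen path has a charge of -0.20 e on N3 at the transition state of the substituted carbon at substituted nitrogen path, a charge of -0.09 e on C9 and a charge of -0.30 e on C7. The substituted carbon at terminal nitrogen path has a charge of -0.18 e on N3 at the transition state of the substituted carbon at terminal nitrogen path, a charge of -0.25 e on C7 and a charge of -0.15 e on C9.

That leaves the far side of each path, the two products drawn above. The reaction energy in electronic energy between the separate, relaxed molecules of the two sides at ωB97M-V/def2-TZVP//B3LYP-D3(BJ)/def2-SVP in the gas phase on the substituted carbon at substituted nitrogen path, -31.0 kcal/mol, and that on the substituted carbon at terminal nitrogen path, -31.7 kcal/mol, are about the same.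

A second pair of barriers comes from the calculation that supplied the geometries: the barrier in electronic energy above the separated molecules at B3LYP-D3(BJ)/def2-SVP in the gas phase on the substituted carbon at substituted nitrogen path, 11.7 kcal/mol, is higher than that on the substituted carbon at terminal nitrogen path, 10.5 kcal/mol.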